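`Brc1ccc(S[C:6]([O:7][CH2:8][CH:4]=[CH2:3])=[S:2])cc1>>Brc1ccc(S[C:6](=[O:7])[S:2][CH2:3][CH:4]=[CH2:8])cc1`

`c1ccc(CS[C:6]([O:7][CH2:8][CH:4]=[CH2:3])=[S:2])cc1>>c1ccc(CS[C:6](=[O:7])[S:2][CH2:3][CH:4]=[CH2:8])cc1`

Taken from left to right as drawn, the one reaction is a [3,3] rearrangement of an O-allylic thiono compound to the S-allylic thiolo compound, drawn as one step and so is the other.

The 4-bromophenyl member and the benzyl member share a carbon, C6, that bears S2, O7 and a second, unlabelled sulfur, and a chain of three carbons, C8, C4 and C3. On the left-hand side of each reaction the chain is attached to O7 through C8, C6 is double-bonded to S2, and the chain ends in a double bond between C4 and C3. The right-hand side has the S2-C3 bond, which the left-hand side lacks, and the O7-C8 bond is gone. C6-O7 rises to a double bond and S2-C6 drops to a single bond; C8-C4 rises to a double bond and C4-C3 drops to a single bond. These changes are the same in the two members. The one group that differs is bonded to the unlabelled sulfur: in the 4-bromophenyl member a 4-bromophenyl group, joined through a ring carbon; in the benzyl member a benzyl group, joined through its methylene carbon. On each side that sulfur stands between the group and C6, so the group sits further off from the atoms whose bonds change: on none of them and next to none.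

The four reaction energies are electronic energies, computed for the gas phase; a reaction energy is, for both members, the difference between the reactant and the product, each at its lowest located minimum, left-hand side subtracted from right-hand side; lower means more negative or less positive, and a lower member is named only where the two differ by more than 1.0 kcal/mol; the same structures, those optimised at B3LYP-D3(BJ)/def2-SVP, are used at both levels. At B3LYP-D3(BJ)/def2-SVP the 4-bromophenyl member shows a reaction energy of -12.0 kcal/mol, the benzyl member one of -14.1 kcal/mol, so that the benzyl member lies 2.1 kcal/mol lower. The 4-bromophenyl member's reaction energy at ωB97M-V/def2-TZVP amounts to -13.1 kcal/mol, the benzyl member's to -15.0 kcal/mol, so that the benzyl member lies 1.9 kcal/mol lower. The difference, the benzyl member's reaction energy less the 4-bromophenyl member's, is what a formal exchange would cost or give: the benzyl member's reaction forwards together with the 4-bromophenyl member's backwards. Putting ωB97M-V/def2-TZVP in place of B3LYP-D3(BJ)/def2-SVP shifts the 4-bromophenyl member's reaction energy by -1.1 kcal/mol and the benzyl member's by -0.9 kcal/mol; the difference was -2.1 kcal/mol and becomes -1.9 kcal/mol: a change of 0.2 kcal/mol. In this class, where 143 pairs of 121 reactions are counted, one reaction energy shifts by 1.5 kcal/mol and a pair's difference by 0.4 kcal/mol (median sizes); in eight pairs out of ten the difference changes by 0.7 kcal/mol at most; a lower member is named at B3LYP-D3(BJ)/def2-SVP in 64 pairs; at ωB97M-V/def2-TZVP that member stays lower in 50, gives way in none, and the call is too close in 14; that count includes this pair. On a further pair from this class, the difference at ωB97M-V/def2-TZVP can be put equal to the one at B3LYP-D3(BJ)/def2-SVP, a rule that is off by 0.7 kcal/mol or less eight times out of ten; the lower member stays the lower in 50 of 64 pairs that can be ranked; single reaction energies are shifted at least twice as much, 1.5 kcal/mol against 0.4 kcal/mol in the median; agreement between the two settings is counted; the accuracy of either level is a separate matter. Carried over unchanged, this pair's difference would be off by 0.2 kcal/mol, within the 0.7 kcal/mol allowed; the ranking is the same both times: the benzyl member lies lower at B3LYP-D3(BJ)/def2-SVP and at ωB97M-V/def2-TZVP.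

How often such an estimate holds was counted on some computed cases of the class; for further cases it may hold less often.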